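`C[C:4](=O)[C:1](C)=[C:3](N)[NH2:7]`

Which bonds among C4, C1, C3 and N7 have to be made and broken in `C[C:4](=O)[C:1](C)=[C:3](N)[NH2:7]>>C[C:4](=O)[NH2:7].C[C:1]#[C:3]N`?

A class here gathers steps in which the same bonds change; in this step a carbon-nitrogen bond forms, a carbon-carbon bond breaks, a carbon-nitrogen bond breaks and a carbon-carbon double bond becomes a triple bond; its fellow members are steps that start from one molecule, from a public data set, recomputed here. In the steps of one class the same bonds change and the same ones share an atom; the members have at most 10 non-hydrogen atoms.

What does the reactant carry at these atoms? `C[C:4](=O)[C:1](C)=[C:3](N)[NH2:7]` is a single open chain with a double bond between C1 and C3. C1 bears a methyl group and the carbonyl carbon C4. C3 bears two amino groups, and N7 is the nitrogen of one of them. C4 bears a methyl group and the carbonyl oxygen.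

How do the labelled bonds change? C4-N7 forms, between the carbonyl carbon and the amino nitrogen on C3. C4-C1 breaks, which takes the acetyl unit off the chain. C3-N7 breaks in the same step. C3-C1 rises to a triple bond.

What shape do the reacting atoms take? At the transition state C4, C1, C3 and N7 form a ring of four atoms.

What comes out? Two molecules do. `C[C:4]([NH2:7])=O` is acetamide, and its C4 now bears N7 in place of C1. `C[C:1]#[C:3]N` is an alkyne, with a methyl group on C1 and one amino group on C3.

Barriers from the minimum at the reactant end of the path, in electronic energy, in the gas phase, on geometries optimised at B3LYP-D3(BJ)/def2-SVP.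

At B3LYP/def2-SVP this step's barrier is 77.3 kcal/mol, at B3LYP-D3(BJ)/def2-SVP 77.7 kcal/mol: a move by +0.4 kcal/mol. Eight of ten of the 56 steps of its class computed alike show a move between -1.1 kcal/mol and +0.5 kcal/mol, with a median of -0.1 kcal/mol: this step lies inside that span. The class's median move is small, -0.1 kcal/mol, so it is the allowance that counts; what carries over to a next step computed alike is the barrier at B3LYP/def2-SVP plus the class's median, with an allowance of 1.0 kcal/mol, as an estimate of the barrier at B3LYP-D3(BJ)/def2-SVP: of the steps counted, eight of ten or more bear that out. This step's own barriers, 77.3 kcal/mol at B3LYP/def2-SVP and 77.7 kcal/mol at B3LYP-D3(BJ)/def2-SVP, differ by 0.4 kcal/mol; the class's median added gives a sum of 77.2 kcal/mol, 0.5 kcal/mol away: within the allowance; on this step the median added makes the miss larger, not smaller. This step belongs to the 56 steps counted.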